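What can be read off the drawing before any energy is asked for? In `N#C[C:9]#[N+:7][O-:8]` a cyano group sits on C9, which is joined to N7, and N7 carries the formally negative O8. In `O=C/[CH:5]=[CH:3]/C(F)(F)F` an aldehyde group sits on C5 and a trifluoromethyl group on C3. In the product `N#C[C:9]1=[N:7][O:8][C@H:3](C(F)(F)F)[C@H:5]1C=O` the bonds C9-C5 and O8-C3 are new bonds, C9-N7 drops from a triple to a double bond, and C5-C3 drops to a single bond. At the saddle point the reacting atoms form a ring of five atoms, with the aldehyde carbonyl group s-cis to the reacting C5-C3 double bond.

How high should the climb be? The forecaster reasoned that the cyano group makes the dipole itself electrophilic. It reasoned that the alkene would also be electron-poor, so that neither partner should donate strongly. That mismatch was expected to keep the barrier from being very low. The forecaster thought, on the other side, that nitrile oxides distort easily and should add readily to activated alkenes. For the reaction energy, the forecaster argued that trading two pi bonds for two sigma bonds should release a great deal of energy, and that the two substituents on the alkene would change this hardly at all.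

Which number is meant by the barrier has to be fixed before one is quoted: what follows is electronic energy at ωB97M-V/def2-TZVP on geometries from B3LYP-D3(BJ)/def2-SVP in the gas phase wherever nothing else is named, with each barrier counted from the separated molecules. For this saddle point the calculation finds a barrier in electronic energy above the separated molecules at ωB97M-V/def2-TZVP//B3LYP-D3(BJ)/def2-SVP in the gas phase that comes to 13.6 kcal/mol. On the height of the climb, the blind forecast of 11.5 kcal/mol for the barrier in electronic energy above the separated molecules at ωB97M-V/def2-TZVP//B3LYP-D3(BJ)/def2-SVP in the gas phase lies 2.1 kcal/mol under the calculated value. The other side of the step is a reaction energy in electronic energy between the separate, relaxed molecules of the two sides at ωB97M-V/def2-TZVP//B3LYP-D3(BJ)/def2-SVP in the gas phase that comes to -48.1 kcal/mol. The blind forecast of -45.0 kcal/mol for the reaction energy in electronic energy between the separate, relaxed molecules of the two sides at ωB97M-V/def2-TZVP//B3LYP-D3(BJ)/def2-SVP in the gas phase lies 3.1 kcal/mol over the calculated value.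

What do other levels make of the same geometries? Side by side, the barrier in electronic energy above the separated molecules in the gas phase, always with the saddle point and the minima on both sides as optimised at B3LYP-D3(BJ)/def2-SVP, comes to 10.3 kcal/mol at B3LYP-D3(BJ)/def2-SVP, 12.3 kcal/mol at M06-2X/6-31G(d), 12.9 kcal/mol at PBE0-D3(BJ)/def2-TZVP, 15.3 kcal/mol at ωB97X-D/6-311+G(d,p) and 13.6 kcal/mol at ωB97M-V/def2-TZVP. Counted as shifts, set against B3LYP-D3(BJ)/def2-SVP, M06-2X/6-31G(d)//B3LYP-D3(BJ)/def2-SVP raises the barrier, counted from the separated molecules, by 2.0 kcal/mol, both in electronic energy in the gas phase. Next, set against B3LYP-D3(BJ)/def2-SVP, PBE0-D3(BJ)/def2-TZVP//B3LYP-D3(BJ)/def2-SVP raises the barrier, counted from the separated molecules, by 2.7 kcal/mol, both in electronic energy in the gas phase. Finally, set against B3LYP-D3(BJ)/def2-SVP, ωB97X-D/6-311+G(d,p)//B3LYP-D3(BJ)/def2-SVP raises the barrier, counted from the separated molecules, by 5.0 kcal/mol, both in electronic energy in the gas phase.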